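The forecaster saw only the drawn structures, the list of bonds that change, and the level and medium of the question. No energy, no length and no bond order from the calculation was in view. The reaction is `C[CH:1]=[O:5].N[C:4]1([OH:2])C[CH2:3]1>>C[CH:1]([OH:5])[CH2:3]C[C:4](N)=[O:2]`. As for the two molecules, partner A is `N[C:4]1([OH:2])C[CH2:3]1`, which bears O2, C3, C4 and H2, and partner B is `C[CH:1]=[O:5]`, which bears C1 and O5. In partner A the carbon C4 belongs to a three-membered ring and carries both an amino group and the hydroxyl group of O2 and H2. In partner B the carbon C1 carries a methyl group and is doubly bonded to O5. Read off the drawings, C1-C3 forms and O5-H2 forms. C3-C4 breaks, which opens the small ring, and O2-H2 breaks. C4-O2 rises to a double bond, and C1-O5 drops to a single bond. The reacting atoms C1, O5, H2, O2, C4 and C3 close a ring of six atoms at the transition state.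

The forecaster reasoned that an uncharged pair without a catalyst should face a real barrier. It reasoned that the opening of the small ring should bring this barrier down, and that the lone pair of the amino group should help as C4 turns into an amide carbon. The methyl group on C1 was expected to make the aldehyde slightly poorer as an electrophile, but the forecaster thought that this would change little. The forecaster argued that the energy released by ring opening and amide formation should place the heavy-atom changes before the midpoint, so that C1-C3 would still be long. The hydrogen H2 was expected to be further on its way, roughly midway between the two oxygen atoms. Weighing these two expectations against each other, the forecaster judged that the transition state would be central overall.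

The calculated saddle point is taken up bond by bond, beginning with the new carbon-carbon contact. The optimised structure has C1-C3 at 2.33 Å at the transition state, against C1-C3 at 1.54 Å at the product end of the path. On this distance, the blind forecast of 2.20 Å for C1-C3 at the transition state came out 0.13 Å too short, which counts as a hit. The hydrogen comes next: the same structure has O5-H2 at 1.47 Å and O2-H2 at 1.03 Å. The forecast of 1.28 Å for O5-H2 came out 0.19 Å too short. The ring bond that opens stands as C3-C4 at 1.96 Å, compared with C3-C4 at 1.52 Å at the reactant end of the path. The motion across the saddle point is marked by a single imaginary frequency of 456i cm-1.

The height of the saddle point needs a convention for the energies: the level is ωB97M-V/def2-TZVP//B3LYP-D3(BJ)/def2-SVP in the gas phase and the energies are given in electronic energy, unless something else is named; a barrier is counted from the complex of the two partners. Three functionals were applied to the same geometries, and the barrier in electronic energy above the complex of the two partners in the gas phase, always with the saddle point and the minima on both sides as optimised at B3LYP-D3(BJ)/def2-SVP, comes to 19.3 kcal/mol at B3LYP-D3(BJ)/def2-SVP, 23.9 kcal/mol at M06-2X/def2-TZVP and 24.5 kcal/mol at ωB97M-V/def2-TZVP. Concerning the height, the blind forecast of 31.0 kcal/mol for the barrier in electronic energy above the complex of the two partners at ωB97M-V/def2-TZVP//B3LYP-D3(BJ)/def2-SVP in the gas phase came out 6.5 kcal/mol too high. For the whole step the calculation gives a reaction energy of -50.0 kcal/mol in electronic energy between the minima at the two ends of the path at ωB97M-V/def2-TZVP//B3LYP-D3(BJ)/def2-SVP in the gas phase.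

What remains is how far each bond has travelled, and this needs a definition: the bond orders are of Wiberg's kind, in the IAO basis and the charges are IAO charges, at B3LYP-D3(BJ)/def2-SVP. Among the breaking bonds, C3-C4 has covered 55% of the way to its product bond order at the transition state, while O2-H2 has covered 20% of the way to its product bond order. Among the forming bonds, C1-C3 has covered 34% of the way to its product bond order, and O5-H2 has covered 19% of the way to its product bond order. Over all four, the four forming and breaking bonds have made 32% of their change in bond order on average. The spread among them is expressed by a synchronicity of 0.74 at the transition state. Regarding the place of the saddle point along the path, the blind forecast that the transition state would be central does not hold: this is an early transition state.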